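Groups on the reacting atoms, straight off the drawing `c1cc([C:6]2=[CH:7][CH2:2][CH2:9]2)co1>>c1cc([C:6]([CH:7]=[CH2:2])=[CH2:9])co1`: C6 carries a furan ring, C7 carries one hydrogen, and C2 and C9 each carry two hydrogens. So the one substituent of the whole step sits on C6, an alkene carbon of the reactant. The furan has five ring atoms, four carbons and one oxygen. It is joined through a ring carbon that is two bonds from the ring oxygen, so the oxygen is not directly bonded to the attachment carbon. The furan appears unchanged on both sides of the arrow, and none of its atoms carries a label.

The step drawn here, read from left to right, is an electrocyclic ring opening of a cyclobutene.

Note to self, go round the reactant `[CH:7]1=[C:6](c2ccoc2)[CH2:9][CH2:2]1` atom by atom. It is a cyclobutene, a carbocycle of four atoms with one double bond in it. The ring runs C6, C7, C2, C9 and back to C6, with the double bond between C6 and C7. The single bond C9-C2 lies across the ring from that double bond.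

Now the bond changes. C9-C2 breaks, and it is the one bond that is lost outright. No two atoms become bonded that were not bonded already, so reactant and product are isomers. The other three ring bonds all survive with new orders. C9-C6 rises to a double bond. C7-C2 rises to a double bond. C6-C7 drops to a single bond.

What comes out is the open chain `[CH2:2]=[CH:7][C:6](=[CH2:9])c1ccoc1`, four carbons in the sequence C9, C6, C7, C2, with a double bond at each end and the single bond C6-C7 between them. C2 and C9, neighbours in the ring, are now the two methylene ends of the chain. The furan stays on C6, an inner carbon of the chain, and C7 is the other inner carbon, with its one hydrogen. Looking along the breaking bond, C9 has the substituted carbon C6 as its neighbour, and C2 has the unsubstituted carbon C7 as its neighbour.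

Counted from the minimum at the reactant end of the path, the energies are electronic, at B3LYP-D3(BJ)/def2-SVP in the gas phase; how far a bond has come is measured by the share made of its change in Wiberg bond order from end to end of the path. 35.1 kcal/mol is the barrier, -6.3 kcal/mol the reaction energy. At the saddle point C9-C2 measures 2.14 Å (bond order 0.62). The 210 steps of its class, computed alike, have a median of 45% for how far the breaking bond has come at the saddle point, and eight of ten lie between 41% and 49%; here it is 41%: this step lies at the lower edge of that span, within a point of its end. Halved at the median of their reaction energies, -9.5 kcal/mol, these steps show a median of 46% at the saddle points of the more downhill half and of 43% in the other half: 3 points apart, the more downhill half the further along, but step by step no tie bears it out (a correlation of +0.08 between reaction energy and progress): in this class the two halves do not part clearly; this step is of the less downhill half. From class to class: of the 87 classes computed alike, the third whose median reaction energies are the most downhill (-107.9 kcal/mol to -31.5 kcal/mol) has its classes' saddle points at a median of 27%, the middle third 39%, the third at the uphill end (-9.5 kcal/mol to +39.7 kcal/mol) 51%; this step's class, at -9.5 kcal/mol, is of the last third; for related steps textbooks know this direction, the more downhill the earlier the saddle point, as the Hammond postulate; inside this step's own class, as said, the halves do not show it. On a next step of this step's class allow for 4 points to either side of the class's median: eight of ten or more of its steps lie within that.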